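The question is which bonds change in `CC(C)C[C@@H]1C[C@H:4]2[CH:3]=[N:2][C@:9]1(C)[N:7]=[N:1]2>>CC(C)C[C@@H]1C[CH:4]=[CH:3][N:2]=[C:9]1C.[N:1]#[N:7]`, what barrier the step has, and where that barrier stands among steps of its class. In the reactant, bridgehead C9 carries a methyl group and is bonded to N7, N2 and a ring carbon that bears an isobutyl group, while bridgehead C4 carries a hydrogen and is bonded to N1, C3 and a ring methylene. The step drawn here, read from left to right, is a retro-Diels-Alder loss of dinitrogen from the bicyclic adduct of an azine and an alkene. The reactant `CC(C)C[C@@H]1C[C@H:4]2[CH:3]=[N:2][C@:9]1(C)[N:7]=[N:1]2` has three bridges of two atoms between C4 and C9: the nitrogen pair N7-N1 and the pair C3-N2, each joined by a double bond, and a saturated pair of ring carbons. Every ring in this skeleton has six atoms. The two bonds that break are C9-N7 and N1-C4, which tie the nitrogen bridge to the bridgeheads. N7 and N1 leave as `[N:1]#[N:7]`, and N7-N1 becomes a triple bond. In the six-membered ring of `C[C:9]1=[N:2][CH:3]=[CH:4]C[C@H]1CC(C)C`, C9-N2 rises to a double bond, C3-N2 drops to a single bond, and C4-C3 rises to a double bond. Barriers from the reactant at its lowest located minimum, in electronic energy, in the gas phase, on geometries optimised at B3LYP-D3(BJ)/def2-SVP. +0.1 kcal/mol: by so much this step's barrier moves from B3LYP/def2-SVP, 7.0 kcal/mol, to B3LYP-D3(BJ)/def2-SVP, 7.1 kcal/mol. For that change the class's median is +0.3 kcal/mol over 376 steps computed alike; eight of ten lie between +0.1 kcal/mol and +0.6 kcal/mol; this step lies at the lower edge of that span. The class's median move is small, +0.3 kcal/mol, so it is the allowance that counts; for a next step computed alike expect the barrier at B3LYP-D3(BJ)/def2-SVP within 0.3 kcal/mol of its barrier at B3LYP/def2-SVP plus the class's median: it held in eight of ten or more of these steps. With nothing added this step's barriers at B3LYP/def2-SVP and at B3LYP-D3(BJ)/def2-SVP lie 0.1 kcal/mol apart; with the median added the sum reads 7.3 kcal/mol and misses by 0.2 kcal/mol: within the allowance; here the barrier at B3LYP/def2-SVP taken as it is lies nearer than the sum. This step is itself among the 376 steps counted.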